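How far can the median barrier of a class stand in for the barrier of a single member? Let us put one case on the board and walk through it slowly.

We start from `C[c:4]1[cH:6][cH:7][nH][c:2]1O`, a five-membered ring holding one nitrogen. C2 carries the hydroxyl group and C4 the methyl group. C6 and C7 each carry a hydrogen, and the nitrogen sits between C7 and C2. The product is `C[C:4]1=[CH:6][CH:7]2N[C:2]12O`. Reading one drawing against the other, we see a single new bond: C2-C7 forms across the ring. C2, C7 and the nitrogen then make a three-membered ring, and C2, C4, C6 and C7 make a four-membered one, so the product is bicyclic. In the product drawing C4-C6 is a double bond, while C2-C4 and C7-C6 are drawn single. Nothing leaves the molecule and nothing comes in.

Now, what can we say about the climb before we look at this molecule's own saddle point? We need a set of relatives.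

The class is defined by the bonds that form and change their bond order (C2-C7 forms, and C2-C4 and C4-C6 and C7-C6 change their bond order), by one reactant molecule and by the RGD1 data set, computed anew at B3LYP-D3(BJ)/def2-SVP; nothing else is shared by rule. The numbers of the class are counted over the 37 reactions of this class from the RGD1 data set that we have computed anew, each with a path of our own that joins its two ends.

Before we quote an energy we fix our convention: energies are given in electronic energy at ωB97M-V/def2-TZVP//B3LYP-D3(BJ)/def2-SVP in the gas phase, unless something else is named, and a barrier is counted from the minimum at the reactant end of the path.

How close does such a card come when it is tried on its own members? The test over the set yields a mean absolute error of 6.6 kcal/mol for the card's own estimate of the barrier in electronic energy (the median of the other members), each member left out in turn. We keep that number on the side of the board.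

Where does the class lie? Our anchor is a median barrier of the class of 84.2 kcal/mol in electronic energy above the minimum at the reactant end of the path. Around it the spread is marked by a 10th-percentile barrier of the class of 80.1 kcal/mol at one end. At the other end stands a 90th-percentile barrier of the class of 96.4 kcal/mol. On the thermodynamic side the card holds a median reaction energy of the class of 66.3 kcal/mol in electronic energy.

What does the card say for our molecule, and where does it land against the result? Here the class card's estimate of 83.5 kcal/mol for the barrier in electronic energy above the minimum at the reactant end of the path at ωB97M-V/def2-TZVP//B3LYP-D3(BJ)/def2-SVP in the gas phase, made without this reaction, came out 13.1 kcal/mol too low.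

Turning to the case itself, the calculation finds a barrier of 96.6 kcal/mol in electronic energy above the minimum at the reactant end of the path at ωB97M-V/def2-TZVP//B3LYP-D3(BJ)/def2-SVP in the gas phase. For the bicyclic product against the starting ring we get a reaction energy of 70.4 kcal/mol in electronic energy between the minima at the two ends of the path at ωB97M-V/def2-TZVP//B3LYP-D3(BJ)/def2-SVP in the gas phase. On the position of the saddle point along the path, this is an early transition state.

That leaves geometry. How long is the forming bond at the top of the climb? The set has a median C2-C7 length of 1.88 Å at the transition states of the class, with a 10th-percentile C2-C7 length of 1.85 Å. For our molecule, the class card's estimate of 1.88 Å for C2-C7 at the transition state, made without this reaction, came out 0.02 Å too short. The optimised saddle point of this reaction has C2-C7 at 1.90 Å at the transition state.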